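Before trusting any number, ask what the drawing alone settles. One reactant is the chain `[H]/[N:1]=[N:3]\[N:7]=[CH2:5]`, the other is ethene, `[CH2:6]=[CH2:8]`. In the chain, N3 sits in the middle: on one side it is doubly bonded to N1, which carries a hydrogen, and on the other side it is singly bonded to N7. N7 in turn is doubly bonded to C5, a methylene end. Ethene offers two methylene carbons, C6 and C8, with nothing but hydrogen on either.

The product is `[H]/[N:1]=[N+:3]1\[N-:7][CH2:5][CH2:6][CH2:8]1`. Reading it against the reactants, two new bonds are needed: N3-C8 forms and C5-C6 forms. That closes a ring of five atoms, made of N3, N7, C5, C6 and C8. N1 and its hydrogen stay outside the ring, still drawn with a double bond to N3. In the ring, C8-C6 drops to a single bond and C5-N7 drops to a single bond. The drawing puts a positive formal charge on N3 and a negative one on N7. The reacting atoms at the transition state form the same ring of five.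

The drawing leaves several things open. How long are the two forming bonds along the way? Where on the path does the transition state lie? How high is the barrier, and does a second method give the same height? Does the path pass through any pause?

To speak of bonds in numbers, a convention is needed: charges are IAO charges and bond orders are Wiberg bond orders in the IAO basis. Energies need one as well: what follows is electronic energy at B3LYP-D3(BJ)/def2-SVP in the gas phase wherever nothing else is named, with each barrier counted from the complex of the two partners.

Start near the reactant end and look at the two contacts between chain and ethene. The calculation finds that at 26% of the stretch of the path in which the bonds change the electronic energy at B3LYP-D3(BJ)/def2-SVP in the gas phase is 13.2 kcal/mol above the complex of the two partners, with N3-C8 at 2.38 Å (bond order 0.13), C5-C6 at 2.49 Å (0.15).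

What has to be known next is where the top is. According to the calculation, the transition state lies at 43% of the stretch of the path in which the bonds change, and judged by how far the bond changes have come, the transition state is early. The lengths of the two contacts at the top deserve a look of their own: at 43% of the stretch of the path in which the bonds change the electronic energy at B3LYP-D3(BJ)/def2-SVP in the gas phase is 16.0 kcal/mol above the complex of the two partners, with N3-C8 at 2.24 Å (bond order 0.25), C5-C6 at 2.23 Å (0.34).

How much weight can that height bear? The path's own method gives a barrier of 16.0 kcal/mol in electronic energy above the complex of the two partners at B3LYP-D3(BJ)/def2-SVP in the gas phase. On the same geometries, the second method gives a barrier of 26.1 kcal/mol in electronic energy above the complex of the two partners at ωB97M-V/def2-TZVP//B3LYP-D3(BJ)/def2-SVP in the gas phase. A sceptic keeps both figures in view and names the method with each.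

Now the question of a pause on the way. On this the calculation says that the path has a single stage.

How far along is each new bond when it reaches its midpoint? For the nitrogen-carbon contact, N3-C8 is half changed at 62% of the stretch of the path in which the bonds change. For the carbon-carbon contact, C5-C6 is half changed at 52% of that stretch.

What remains is the product side of the top, where the same two distances and the energy are again the things to read. There at 74% of the stretch of the path in which the bonds change the electronic energy at B3LYP-D3(BJ)/def2-SVP in the gas phase is -0.8 kcal/mol above the complex of the two partners, with N3-C8 at 1.99 Å (bond order 0.59), C5-C6 at 1.77 Å (0.83).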